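Faced with `C[CH2:6][OH:9].C[C@H](C1CCC1)[CH:7]=[O:3]>>C[CH:6]=[O:9].C[C@H](C1CCC1)[CH2:7][OH:3]`, the forecaster pictured one cyclic arrangement in which H6 would pass as a hydride-like atom from C6 to C7, while H9 would pass as a proton from O9 to O3. The step drawn here, read from left to right, is an uncatalysed transfer of two hydrogens from an alcohol to a carbonyl group. Partner A is `C[CH2:6][OH:9]`, which bears H6, C6, H9 and O9, and partner B is `C[C@@H]([CH:7]=[O:3])C1CCC1`, which bears O3 and C7.

What can be read from the drawing alone, before anything is assumed? C6 bears a methyl group, H6 and O9, and O9 bears H9. C7 is the carbonyl carbon of partner B, double-bonded to O3 and joined to the carbon that carries a methyl group and the ring. The ring on partner B has four carbon atoms. As drawn, H6-C7 and H9-O3 form, while H6-C6 and O9-H9 break. C6-O9 rises to a double bond, and C7-O3 drops to a single bond. The drawing stops there: it holds no height and no distance.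

What might someone with only these structures say about the height? The forecaster reasoned that nothing present would polarize the carbonyl group or hold the oxygens in place, with no catalyst and no metal at hand. It reasoned that a hydride transfer between two rehybridizing carbons should be costly, and that the proton shift between the oxygens would do little against that cost. The forecaster judged that the alkyl groups on both carbons should ease the cost slightly, by steadying the partial positive character expected at C6.

Where should the saddle point lie? The forecaster reasoned that an alcohol and an aldehyde should become another alcohol and another aldehyde with neither side strongly favoured, so the transition state should sit near the midpoint. And the distances? The forecaster pictured the hydride roughly midway between the two carbons, so H6-C7 should be noticeably stretched from its final length. The forecaster expected O9-H9 to be much less elongated, since proton motion between oxygens should be softer.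

The height has to be settled before anything else can be weighed. What follows is electronic energy at ωB97M-V/def2-TZVP on geometries from B3LYP-D3(BJ)/def2-SVP in the gas phase, with each barrier counted from the separated molecules, wherever nothing else is named. Can one figure be trusted alone? On the geometries optimised at B3LYP-D3(BJ)/def2-SVP, the saddle point's and those of the minima on both sides, the barrier in electronic energy above the separated molecules in the gas phase comes to 19.1 kcal/mol at B3LYP-D3(BJ)/def2-SVP, 23.8 kcal/mol at B3LYP-D3(BJ)/def2-TZVP, 22.7 kcal/mol at ωB97X-D/def2-SVP, 26.4 kcal/mol at ωB97X-D/def2-TZVP and 27.4 kcal/mol at ωB97M-V/def2-TZVP. The blind forecast of 38.0 kcal/mol for the barrier in electronic energy above the separated molecules at ωB97M-V/def2-TZVP//B3LYP-D3(BJ)/def2-SVP in the gas phase proved 10.6 kcal/mol too high.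

What is the balance once the step is over? The calculation arrives at a reaction energy of -0.5 kcal/mol at ωB97M-V/def2-TZVP//B3LYP-D3(BJ)/def2-SVP in the gas phase, in electronic energy, between the separate, relaxed molecules of the two sides. Does the path stop anywhere on the way? Along the path the bonds change in one stage. Which molecule gives up its shape at the greater price? The electronic distortion energy of partner A at B3LYP-D3(BJ)/def2-SVP in the gas phase, 46.5 kcal/mol, is larger than that of partner B, 15.5 kcal/mol. Against this distortion the calculation sets an electronic interaction energy of -43.0 kcal/mol between the two distorted partners at the transition state at B3LYP-D3(BJ)/def2-SVP in the gas phase.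

Now the distances, one bond at a time, with the end of the path as the scale. The finished bond to H6 has an H6-C7 distance of 1.11 Å at the product end of the path. The saddle point has an H6-C7 distance of 1.34 Å at the transition state. The forecast of 1.40 Å for H6-C7 proved 0.06 Å too long, which counts as a hit.

What about the bond that H6 leaves? The optimised structures have an H6-C6 distance of 1.11 Å at the reactant end of the path and an H6-C6 distance of 1.35 Å at the transition state. And on the oxygen side? The new bond to H9 shows an H9-O3 distance of 1.20 Å and an H9-O3 distance of 0.97 Å at the product end of the path. The bond that H9 leaves has an O9-H9 distance of 0.97 Å at the reactant end of the path and an O9-H9 distance of 1.19 Å at the transition state. The forecast of 1.20 Å for O9-H9 proved 0.01 Å too long, which counts as a hit.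

Is a distance enough, or must the bonding itself be counted? The bond orders are of Wiberg's kind, in the IAO basis and the charges are IAO charges, at B3LYP-D3(BJ)/def2-SVP. The bond order of H6-C7 at the transition state, 0.47, and that of H9-O3, 0.43, are about the same. The bond order of H6-C6 at the transition state, 0.46, and that of O9-H9, 0.44, are about the same. The carbon-oxygen bonds show C6-O9 with a bond order of 1.31 at the transition state and C7-O3 with a bond order of 1.31. How far has the whole change come? The four forming and breaking bonds have made 50% of their change in bond order on average. On where the saddle point lies along the path, the blind forecast that the transition state would be central holds: the saddle point is central.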